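Question: which bonds does the step `C[N+:8](=[CH2:5])[CH-:2]/[CH:10]=[C:6](/C(F)F)[CH3:7]>>C[N:8]([CH3:5])/[CH:2]=[CH:10]\[C:6](C(F)F)=[CH2:7]` make and break, and what stands on each side of it? The bond H7-C5 has to be made and the bond H7-C7 has to be broken. As drawn, from left to right, this step is a [1,6] shift of hydrogen from a methyl group, cis to the dipole on the far carbon of the vinyl group, to the methylene end of a vinyl azomethine ylide, giving an N-methyl-1-aminodiene. The reactant, `[CH2:5]=[N+:8](C)[CH-:2]/[CH:10]=[C:6](\[CH3:7])C(F)F`, is the ylide: a neutral molecule drawn with a formal plus charge on N8 and a formal minus charge on C2. C5 is its methylene end, doubly bonded to N8. C7 is the methyl carbon that gives up H7, and it stands on C6, which also bears a difluoromethyl group. The double bond of the vinyl group lies between C10 and C6. The product, `[CH2:7]=[C:6](/[CH:10]=[CH:2]\[N:8](C)[CH3:5])C(F)F`, is the aminodiene, and it is drawn with no formal charge. N8 is a neutral amine nitrogen in it, and C5 is now a second methyl group on that nitrogen, with the former H7 as its third hydrogen. C7 is a methylene end with two hydrogens. N8-C5 drops to a single bond. C10-C2 rises to a double bond. C6-C10 drops to a single bond. C7-C6 rises to a double bond. As drawn, N8 and C6 stand cis across C10-C2. Everything here is at B3LYP-D3(BJ)/def2-SVP in the gas phase, the geometries and harmonic frequencies too; the two reaction energies told here are taken between the reactant and the product, each at its lowest located minimum, as the product side's energy less the reactant side's; throughout this class one molecule becomes another; the free energies refer to 298.15 K and to ideal gases at 1 atm each; by the entropy term is meant minus the temperature times the step's change of entropy: plus where entropy falls, minus where it rises. This step has an electronic reaction energy of -17.4 kcal/mol; in free energy it stands at -15.9 kcal/mol: a correction of +1.5 kcal/mol. The entropy term alone comes to +1.0 kcal/mol: as many molecules leave as entered, and what changes is mostly vibration; the remaining +0.5 kcal/mol of the correction comes from zero-point energy and thermal enthalpy. For the 17,607 computed steps of whatever class in which one molecule becomes another, the largest with 26 non-hydrogen atoms, the corrections centre on a median of +0.1 kcal/mol, with four in five between -1.6 kcal/mol and +3.1 kcal/mol; without a class to go by, the rule by the count of molecules gives the estimate: the electronic reaction energy itself, with a margin of 3.0 kcal/mol. The 127 steps counted for this class have their median correction at +1.4 kcal/mol, and four in five of the corrections lie between +0.3 kcal/mol and +2.5 kcal/mol; this step lies inside that range. On a further step of the class the estimate of the reaction energy in free energy is its electronic reaction energy plus 1.4 kcal/mol, with a margin of 1.1 kcal/mol, which is that range's greatest distance from the median and holds at least four in five of the counted corrections; what the margin covers is the correction's spread, not the error of a reaction energy; the class's margin, 1.1 kcal/mol, is more than half of its median correction's 1.4 kcal/mol: the class's rule tells the sign of the correction rather than its size. This step by the count of molecules: -17.4 kcal/mol unchanged, against -15.9 kcal/mol from the calculation, a gap of 1.5 kcal/mol, inside the count's margin of 3.0 kcal/mol. The class's rule yields -17.4 kcal/mol plus 1.4 kcal/mol, that is -16.0 kcal/mol, and leaves 0.1 kcal/mol to the computed -15.9 kcal/mol: inside the class's margin of 1.1 kcal/mol; the nearer estimate is the class's.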